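`CO[C-:2]([CH:1]=[CH2:9])[N+:8]#[C:3]C>>CO[C:2]1=[CH:1][CH2:9][C:3](C)=[N:8]1`

`C[C:3]#[N+:8][C-:2](Oc1ccccc1)[CH:1]=[CH2:9]>>C[C:3]1=[N:8][C:2](Oc2ccccc2)=[CH:1][CH2:9]1`

Read from left to right, both reactions drawn here are of one class: each is a 1,5-electrocyclisation of a C-vinyl nitrile ylide.

Both reactions share one reacting frame, and one group sets them apart. In the methoxy member and in the phenoxy member alike, the reactant is an open chain with a negative formal charge on C2 and a positive formal charge on N8. C2 carries a vinyl group, in which C1 is double-bonded to the end carbon C9. N8 is bonded to C2 and triply bonded to C3, and C3 carries a methyl group. In both reactions C3-C9 forms, and this new bond closes the ring. No drawn bond breaks. C2-C1 rises to a double bond and C1-C9 drops to a single bond. The triple bond at N8 is drawn as a double bond in the product. The changed group is attached to C2 through an oxygen: that oxygen carries a methyl group in the methoxy member and a phenyl ring in the phenoxy member. C2 is neither end of the new bond; its neighbours C1 and N8 are bonded to C9 and C3, the two atoms that join. Each product is a neutral five-membered ring holding one nitrogen, and the oxygen group stays on C2.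

Every barrier below is an electronic energy at B3LYP-D3(BJ)/def2-SVP; the zero of both barriers is the reactant at its lowest located minimum; the energies in both media rest on the geometries optimised in the gas phase; at 1.0 kcal/mol or less a gap counts as too close to call.

In the gas phase one finds a barrier of 10.1 kcal/mol for the methoxy member and of 11.6 kcal/mol for the phenoxy member: the methoxy member has the lower barrier, by 1.5 kcal/mol.

The barriers in a conductor-like polarizable continuum model of acetonitrile are 9.9 kcal/mol for the methoxy member and 10.8 kcal/mol for the phenoxy member, a gap of 0.9 kcal/mol: too close to call.

Set against the gas phase, the conductor-like model of acetonitrile moves the methoxy member's barrier by -0.2 kcal/mol and the phenoxy member's by -0.8 kcal/mol: the gap (the phenoxy member's barrier less the methoxy member's) goes from +1.5 kcal/mol to +0.9 kcal/mol and so moves by 0.6 kcal/mol.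

Among 117 counted pairs that 104 reactions of the class form, the median size of a barrier's move is 0.3 kcal/mol, that of a gap's move 0.3 kcal/mol; 0.5 kcal/mol or less is the move of eight gaps in ten; of the 58 pairs whose gap is called in the gas phase, the order in the conductor-like model of acetonitrile is the same in 49, the reverse in none and too close to call in 9; this pair is one of those counted.

When a further pair of the class is taken up, the gap in the conductor-like model of acetonitrile is usually found within 0.5 kcal/mol of the gap in the gas phase; a barrier's own median move, 0.3 kcal/mol, does not exceed a gap's 0.3 kcal/mol; the 0.5 kcal/mol comes from the spread of the gaps' moves and says nothing of the error of the continuum model.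

For this pair the gap's move is 0.6 kcal/mol: beyond the 0.5 kcal/mol that covers eight cases of ten; the pair's order, called in the gas phase, comes too close to call in the conductor-like model of acetonitrile.

How often such an estimate holds was counted on some computed cases of the class; for further cases it may hold less often.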